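`C[S@:9](=[O:4])[S:8][CH:1](c1ccncc1)c1ccncc1`

Which molecules stand on the two sides of this step, and which bonds between its named atoms are new and which are gone? C1 of the reactant `C[S@:9](=[O:4])[S:8][CH:1](c1ccncc1)c1ccncc1` carries H1, S8 and two pyridine rings, each joined through the ring carbon opposite its nitrogen. Next to it, S8 has two neighbours, C1 and S9, while S9 carries a methyl group, the doubly bonded O4 and S8, and is drawn with a defined configuration. The step, with its labels, is `C[S@:9](=[O:4])[S:8][CH:1](c1ccncc1)c1ccncc1>>C[S:9][OH:4].c1cc([C:1](c2ccncc2)=[S:8])ccn1`. As drawn, from left to right, this step is a syn elimination of a thiosulfinate over five centres, giving a thiocarbonyl compound and a sulfenic acid.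

One molecule stands on the reactant side and two stand on the product side. The sulfenic acid `C[S:9][OH:4]` has the methyl group and O4 on S9, and the former H1 on O4. Its S9 has two neighbours and no drawn configuration. The thiocarbonyl compound `[S:8]=[C:1](c1ccncc1)c1ccncc1` has both pyridine rings on C1 and S8 doubly bonded to C1, and C1 has three neighbours and carries no hydrogen. S8 ends with C1 as its sole neighbour. The new bond on the product side is H1-O4. Two bonds are gone, H1-C1 and S8-S9, and H1 passes from C1 to O4. C1-S8 rises to a double bond. S9-O4 drops to a single bond. The reacting atoms O4, S9, S8, C1 and H1 stand as a chain in the reactant, and at the transition state they form a ring of five atoms.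

One set of geometries, optimised at B3LYP-D3(BJ)/def2-SVP, serves both levels; a reaction energy is the difference between the separate, relaxed molecules of the two sides; all energies are electronic energies in the gas phase. At B3LYP-D3(BJ)/def2-SVP this step's reaction energy is 11.3 kcal/mol; at B3LYP-D3(BJ)/def2-TZVP it is 18.5 kcal/mol, a shift of +7.2 kcal/mol. For this class (83 counted steps), the shift has a median of +7.1 kcal/mol, eight of ten from +5.6 kcal/mol to +8.2 kcal/mol; this step is among those counted and lies inside that span. Given a further step of the class, add 7.1 kcal/mol to the value at B3LYP-D3(BJ)/def2-SVP, and the result estimates that step's reaction energy at B3LYP-D3(BJ)/def2-TZVP, allowing 1.5 kcal/mol, that span's farthest reach from its median; such a margin covers the move from one level to the other and says nothing of the error left at the second. On this step: 11.3 kcal/mol plus 7.1 kcal/mol gives 18.4 kcal/mol; the value computed at B3LYP-D3(BJ)/def2-TZVP is 18.5 kcal/mol, 0.1 kcal/mol away, inside the margin.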